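Look at what the forecaster saw, class, and read it the same way, from the structures alone: `O=C/[CH:3]=[CH:1]/[CH:8]=[CH:9]/CCCC[CH:2]=[CH2:5]>>O=C[C@@H:3]1[CH2:5][C@H:2]2CCCC[C@@H:9]2[CH:8]=[CH:1]1`. As drawn, from left to right, this step is an intramolecular Diels-Alder reaction.

What came to the forecaster's mind on seeing this? The forecaster reasoned that the aldehyde group on C3 would drain electron density from the conjugated chain. It reasoned that the alkene at the far end would be a plain, unactivated partner. The forecaster concluded that the pairing would be mismatched at the ends, since C5 would suit C9 best and the tether would force it onto C3.

Now read off the drawing what you can. Four methylene carbons join C9 to C2. Two bonds form, C9-C2 and C3-C5. C9-C8, C1-C3 and C2-C5 drop to single bonds, and C8-C1 rises to a double bond. The product carries two six-membered rings that share one bond. The saddle point treated here is trans: the ring fusion is trans, and the aldehyde carbonyl group is s-trans to the C1-C3 double bond.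

How would the two new bonds compare? The forecaster expected C9-C2 to be the shorter one at the saddle point, because the short chain would hold the two tether-bearing carbons close. It expected C3-C5 to stay longer and trail a little. How high should the barrier be? The forecaster reasoned that the tether would remove much of the penalty of bringing two separate molecules together. It argued that freezing several rotors and the mismatch would still cost energy. And the look of the transition state? The forecaster judged that it would be neither early nor late but central.

Now open the calculation and take the lengths one at a time. The optimised structure has C9-C2 measuring 2.21 Å at the transition state. The forecast of 2.20 Å for C9-C2 proved 0.01 Å too short, which counts as a hit. Turn to the methylene end: the same saddle point has C3-C5 measuring 2.24 Å. The forecast of 2.35 Å for C3-C5 proved 0.11 Å too long, which counts as a hit. What are those distances heading for? The closed ring has C9-C2 measuring 1.55 Å at the product end of the path and C3-C5 measuring 1.55 Å.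

How far have the bonds come? Bond orders are Wiberg bond orders in the IAO basis and charges are IAO charges, at B3LYP-D3(BJ)/def2-SVP. The saddle point carries a bond order of 0.38 for C9-C2 at the transition state and a bond order of 0.35 for C3-C5. Inside the old chain you meet a bond order of 1.43 for C8-C1, a bond order of 1.43 for C9-C8 and a bond order of 1.40 for C1-C3. The alkene carries a bond order of 1.50 for C2-C5. The two forming bonds have made 37% of their change in bond order on average. Along the path C9-C2 and C3-C5 change together, and along the path the bonds change in one stage. As to the look of the transition state, the blind forecast that the transition state would be central does not hold: the transition state is early.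

That leaves the energies. Unless something else is named, an energy here is a free energy (harmonic, 1 atm) at B3LYP-D3(BJ)/def2-TZVP on geometries from B3LYP-D3(BJ)/def2-SVP in the gas phase and a barrier is counted from the minimum at the reactant end of the path. For the whole step you get a reaction energy of -14.8 kcal/mol at B3LYP-D3(BJ)/def2-TZVP//B3LYP-D3(BJ)/def2-SVP in the gas phase, in free energy (harmonic, 1 atm), between the minima at the two ends of the path. And how high is the saddle point? The calculation gives a barrier of 25.8 kcal/mol at B3LYP-D3(BJ)/def2-TZVP//B3LYP-D3(BJ)/def2-SVP in the gas phase, in free energy (harmonic, 1 atm), above the minimum at the reactant end of the path. The blind forecast of 29.0 kcal/mol for the barrier in free energy (harmonic, 1 atm) above the minimum at the reactant end of the path at B3LYP-D3(BJ)/def2-TZVP//B3LYP-D3(BJ)/def2-SVP in the gas phase proved 3.2 kcal/mol too high. For steps of this kind the more reliable ωB97M-V/def2-TZVP puts the reaction energy about 9 kcal/mol lower than B3LYP-D3(BJ)/def2-TZVP does, which would make it about -24 kcal/mol in free energy for this step.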